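In `CS(=O)(=O)[N:4]=[N+:7]=[N-:2].C[C:8]#[C:5]c1ccco1>>CS(=O)(=O)[n:4]1[n:7][n:2][c:8](C)[c:5]1-c1ccco1` the bonds to be made are N4-C5 and N2-C8. The step drawn here, read from left to right, is a 1,3-dipolar cycloaddition of an azide to an alkyne. On the left stand two separate molecules. The first is methanesulfonyl azide: a sulfur atom carries a methyl group and two oxygens, and its fourth bond runs to N4, one end of a chain of three nitrogens. In that chain N4 is doubly bonded to N7 and N7 is doubly bonded to N2; N7 carries the formal positive charge and N2 the formal negative one. The second molecule is an alkyne with a carbon-carbon triple bond between C8 and C5. C8 bears a methyl group. C5 bears a furan ring, attached through the ring carbon next to the ring oxygen. On the right stands one molecule, a triazole with three substituents. Its ring holds three nitrogens and two carbons, in the sequence N4, N7, N2, C8, C5 and back to N4. The new bond N4-C5 joins the sulfonyl-bearing nitrogen to the furan-bearing carbon, and the new bond N2-C8 joins the terminal nitrogen of the azide to the methyl-bearing carbon. No bond is gone outright: C5-C8 and N7-N2 both stand in the new ring, drawn as ring bonds. The product is drawn neutral, with formal charges on none of its nitrogens. In it the sulfonyl group on N4 and the furan ring on C5 stand on neighbouring ring atoms, and the methyl group on C8 stands next to the furan-bearing carbon. By reaction energy is meant the difference between the separate, relaxed molecules of the two sides; the geometries come from B3LYP-D3(BJ)/def2-SVP and stay the same at both levels; the comparison is of electronic energies in the gas phase. At B3LYP/def2-SVP this step's reaction energy is -56.9 kcal/mol; at B3LYP-D3(BJ)/def2-SVP it is -66.3 kcal/mol; that is a shift of -9.4 kcal/mol. Within the class, over 427 counted steps, the median shift is -6.7 kcal/mol and eight of ten fall between -8.2 kcal/mol and -5.3 kcal/mol; among those counted, this step lies under that span. For a further step in this class, take 6.7 kcal/mol off the value at B3LYP/def2-SVP, and the result estimates that step's reaction energy at B3LYP-D3(BJ)/def2-SVP; 1.5 kcal/mol is the margin, that span's farthest reach from its median; it is the shift's spread that the margin measures: how near either level comes to the true value is another matter. This step by the rule: -56.9 kcal/mol less 6.7 kcal/mol comes to -63.6 kcal/mol; the value computed at B3LYP-D3(BJ)/def2-SVP is -66.3 kcal/mol; the two values lie 2.7 kcal/mol apart, outside the margin. With the geometries unchanged, a better level, ωB97M-V/def2-TZVP, gives this step a reaction energy of -63.0 kcal/mol.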